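At the reactant end of the path, every bond is still as drawn on the left of `Fc1c(F)c(F)c(C[C:2]#[CH:9])c(F)c1F.C[BH:3]C>>C[B:3](C)/[CH:9]=[CH:2]/Cc1c(F)c(F)c(F)c(F)c1F`. As drawn, from left to right, this step is a hydroboration of an alkyne by a free monomeric borane, boron and hydrogen adding to one side over four centres.

The left-hand partner is a terminal alkyne: C9 carries one hydrogen and is triply bonded to C2, and C2 carries a methylene group that links the alkyne to a six-membered carbon ring bearing five fluorine atoms. The right-hand partner, `C[BH:3]C`, has the boron atom B3 with two methyl groups and one hydrogen, H3. Reading the two sides of the drawing, two bonds form, C9-B3 and C2-H3, and one breaks, B3-H3. C9-C2 is drawn triple on the left and double on the right. The drawn product has B3 on C9 and the former H3 on C2, with the two on the same side of C9-C2. No bond to the ring or to a fluorine atom changes in the drawing.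

By bond order is meant the Wiberg bond order in the IAO basis. The open matters concern the path itself: where the transition state lies, how far each bond has come there, and in what sequence the bonds change. The level is B3LYP-D3(BJ)/def2-SVP in the gas phase, the energies are given in electronic energy and a barrier is counted from the complex of the two partners, unless something else is named.

The atoms to watch along the path are C9, C2, B3 and H3. In the calculation, once 25% of the stretch of the path in which the bonds change lies behind, the electronic energy at B3LYP-D3(BJ)/def2-SVP in the gas phase has come to 5.3 kcal/mol above the complex of the two partners; C9-B3 measures 1.90 Å (bond order 0.41), C2-H3 measures 2.09 Å (0.04), B3-H3 measures 1.23 Å (0.87).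

Where on the way does the transition state lie? The transition state lies at 36% of the stretch of the path in which the bonds change. How high does it stand? The calculation gives a barrier of 6.1 kcal/mol above the complex of the two partners, in electronic energy at B3LYP-D3(BJ)/def2-SVP in the gas phase. Beside it stands a barrier of 6.4 kcal/mol above the complex of the two partners, in electronic energy at ωB97M-V/def2-TZVP//B3LYP-D3(BJ)/def2-SVP in the gas phase.

At that saddle point, which of the two new bonds, C9-B3 or C2-H3, has come further? C9-B3 is further along than C2-H3 at the transition state. And how far have C9-B3, C2-H3 and B3-H3 come on average? The three forming and breaking bonds have made 28% of their change in bond order at the transition state, on average: by that measure (under 40% early, over 60% late) it is early; where it lies on the way, in per cent of the stretch, is another measure.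

Do the two new bonds change together or one after the other? Along the path C9-B3 changes before C2-H3. At what point of the stretch does each bond reach half of its change? C9-B3 reaches half of its change at 36% of the stretch of the path in which the bonds change, C2-H3 reaches half of its change at 53% of that stretch, and B3-H3 reaches half of its change at 50% of that stretch. Along the path the bonds change in one stage.

Look then at H3 and its two partners, B3 and C2: once 74% of the stretch of the path in which the bonds change lies behind, the electronic energy at B3LYP-D3(BJ)/def2-SVP in the gas phase has come to 16.6 kcal/mol below the complex of the two partners; C9-B3 measures 1.58 Å (bond order 0.92), C2-H3 measures 1.14 Å (0.77), B3-H3 measures 1.67 Å (0.15). The point at 74% of that stretch is not the path's end: its energy stands 33.2 kcal/mol above the minimum at the product end of the path. For the whole step the calculation gives a -49.8 kcal/mol reaction energy between the minima at the two ends of the path, in electronic energy at B3LYP-D3(BJ)/def2-SVP in the gas phase.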